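`[cH:5]1[cH:1][n:6][n:2][cH:10][n:3]1.CC(=O)N[CH:8]=[CH2:7]>>CC(=O)N[C@H:8]1[C@@H:10]2[N:2]=[N:6][C@@H:1]([CH:5]=[N:3]2)[CH2:7]1`

`[cH:5]1[cH:1][n:6][n:2][cH:10][n:3]1.CC(C)(C)[CH:8]=[CH2:7]>>CC(C)(C)[C@H:8]1[C@@H:10]2[N:2]=[N:6][C@@H:1]([CH:5]=[N:3]2)[CH2:7]1`

Taken from left to right as drawn, each of the two reactions is a Diels-Alder reaction of an azine with an alkene or allene.

The acetamido member and the tert-butyl member share one partner on the left-hand side: the six-membered azine ring with carbons C1, C5 and C10 and nitrogens N2, N3 and N6. The other partner in each case is an alkene, a methylene end C7 joined by a double bond to C8. The right-hand side of each reaction holds a single bicyclic molecule: C1 and C10 are its two bridgeheads, and three two-atom bridges link them: N6 and N2, C5 and N3, C7 and C8. In both members the right-hand side has two new bonds, C1-C7 and C10-C8. No link between two atoms is gone. C7-C8 drops to a single bond. In the former azine ring, C1-N6, N2-C10, C5-C1 and C10-N3 drop to single bonds, while N6-N2 and C5-N3 rise to double bonds. The one changed group stands on C8. In the acetamido member it is the acetamido group, attached through its nitrogen; in the tert-butyl member it is the tert-butyl group, attached through its central carbon. On both sides of each reaction, the group is bonded directly to C8, an atom whose bonds change.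

Structures are not part of the comparison: reactants and products are those optimised at B3LYP-D3(BJ)/def2-SVP for both levels; lower means more negative or less positive, and a lower member is named only where the two differ by more than 1.0 kcal/mol; gas phase and electronic energy are common to the four reaction energies; for both members the reaction energy is taken between the separate, relaxed molecules of the two sides, right-hand side less left-hand side.

The reaction energies at B3LYP/def2-SVP are -3.7 kcal/mol (the acetamido member) and -5.5 kcal/mol (the tert-butyl member), so that the tert-butyl member lies 1.8 kcal/mol lower.

At B3LYP-D3(BJ)/def2-SVP, -11.7 kcal/mol is computed as the reaction energy of the acetamido member, -15.5 kcal/mol as that of the tert-butyl member: a difference of 3.8 kcal/mol, and the tert-butyl member lies lower.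

Run the tert-butyl member's reaction forwards and the acetamido member's backwards, on paper: the energy of that exchange is the tert-butyl member's reaction energy less the acetamido member's.

The acetamido member's reaction energy shifts by -8.0 kcal/mol between B3LYP/def2-SVP and B3LYP-D3(BJ)/def2-SVP; the tert-butyl member's shifts by -10.0 kcal/mol; the difference was -1.8 kcal/mol and becomes -3.8 kcal/mol: a change of 2.0 kcal/mol.

For 319 counted pairs from 277 reactions of the class, a reaction energy shifts by 10.3 kcal/mol in the median, a difference by 1.0 kcal/mol (sizes only); eight in ten differences change by 2.0 kcal/mol at most; ranking is possible at B3LYP/def2-SVP for 261 pairs: at B3LYP-D3(BJ)/def2-SVP the ranking comes out the same in 209, opposite in 1, too close to call in 51; the pairs counted for the class include this pair.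

If a further pair from the class is to be judged, no correction is applied: the difference at B3LYP/def2-SVP is taken over at B3LYP-D3(BJ)/def2-SVP, and eight times out of ten that misses by 2.0 kcal/mol or less; of the 261 ranked pairs the ranking survives in 209; for a single reaction energy the median shift is 10.3 kcal/mol: at least twice a difference's 1.0 kcal/mol; the 2.0 kcal/mol reflects how the differences scatter, not how accurate either level is.

Carried over unchanged, this pair's difference would be off by 2.0 kcal/mol, within the 2.0 kcal/mol allowed; the tert-butyl member stays the lower member, at B3LYP/def2-SVP and at B3LYP-D3(BJ)/def2-SVP.

How often such an estimate holds was counted on some computed cases of the class; for further cases it may hold less often.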